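I take the drawing as it stands: `Cl[C:7]1=[CH:9]C[CH:1]=[CH:6]1.COc1ccccc1[CH:4]=[O:2]>>COc1ccccc1[C@H:4]1[C@@H:9]2C[C@@H:1]([CH:6]=[C:7]2Cl)[O:2]1`. Chlorine sits on C7. C7 is bonded to C9 and to C6, and C6 is bonded to C1. A methylene group joins C9 and C1 and closes a five-membered ring. C9, C6 and C1 each carry one hydrogen. In the other molecule, C4 carries one hydrogen, a double bond to O2 and a benzene ring. That ring has a methoxy group on the carbon next to the one that bears C4.

Now I commit to the bonds. C9-C4 forms. C1-O2 forms. C4-O2 drops to a single bond. C9-C7 drops to a single bond, C6-C1 drops to a single bond, and C7-C6 rises to a double bond. The step drawn here, read from left to right, is a hetero-Diels-Alder reaction of a diene with a heterodienophile. At the saddle point the reacting atoms form a ring of six atoms, and the shape is endo.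

I pin down the geometry next. The saddle point and the minima on both sides were optimised at B3LYP-D3(BJ)/def2-SVP. Every other level here is a single point on those geometries. What happens to the barrier at B3LYP-D3(BJ)/6-31G(d)? What happens to it at ωB97X-D/def2-TZVP? How high is it at each level? What is the reaction energy at each?

Here the level is B3LYP-D3(BJ)/def2-SVP in the gas phase, energies are told in electronic energy and a barrier is measured from the separated molecules, save where something else is named. I take the shifts now, one level at a time. I start with the level that keeps the functional and has another basis set. With B3LYP-D3(BJ)/def2-SVP as the reference, B3LYP-D3(BJ)/6-31G(d)//B3LYP-D3(BJ)/def2-SVP moves the barrier, counted from the separated molecules, by no more than 0.2 kcal/mol, in electronic energy in the gas phase: the two values count as about the same. Next is the level with another functional and another basis set. With B3LYP-D3(BJ)/def2-SVP as the reference, ωB97X-D/def2-TZVP//B3LYP-D3(BJ)/def2-SVP gives a barrier, counted from the separated molecules, that is 7.0 kcal/mol higher, in electronic energy in the gas phase.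

Now I want the barriers themselves, in that order of levels, with the geometry's own level in front. The barrier in electronic energy above the separated molecules in the gas phase, always with the saddle point and the minima on both sides as optimised at B3LYP-D3(BJ)/def2-SVP, comes to 13.9 kcal/mol at B3LYP-D3(BJ)/def2-SVP, 14.1 kcal/mol at B3LYP-D3(BJ)/6-31G(d) and 20.9 kcal/mol at ωB97X-D/def2-TZVP.

The reaction energy is still open. I begin again with the geometry's own level. The step comes out with a reaction energy of -9.3 kcal/mol in electronic energy between the separate, relaxed molecules of the two sides at B3LYP-D3(BJ)/def2-SVP in the gas phase. I take the same order as before. The next entry is a reaction energy of -9.4 kcal/mol in electronic energy between the separate, relaxed molecules of the two sides at B3LYP-D3(BJ)/6-31G(d)//B3LYP-D3(BJ)/def2-SVP in the gas phase. I finish with a reaction energy of -8.2 kcal/mol in electronic energy between the separate, relaxed molecules of the two sides at ωB97X-D/def2-TZVP//B3LYP-D3(BJ)/def2-SVP in the gas phase.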